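`O=[C:7]=[CH:8]F.COC(=O)OC[CH:4]=[O:3]>>COC(=O)OC[C@H:4]1[C@H:8](F)[C:7](=O)[O:3]1`

`O=[C:7]=[CH:8]Br.COC(=O)OC[CH:4]=[O:3]>>COC(=O)OC[C@@H:4]1[C@@H:8](Br)[C:7](=O)[O:3]1`

Each of the two reactions drawn here, read from left to right, is a [2+2] cycloaddition of a ketene with a carbonyl compound to a beta-lactone.

Both the fluoro member and the bromo member start from the same aldehyde: C4 carries a hydrogen and is doubly bonded to O3, and its other neighbour is a methylene group joined through oxygen to a methyl carbonate. The second molecule in each reaction is a ketene with one substituent: C7 is the central carbon, doubly bonded to its own oxygen and to C8, and C8 carries a hydrogen and a halogen. The bond changes are shared by both reactions. Two bonds form, C8-C4 and C7-O3. C8-C7 drops to a single bond, and C4-O3 drops to a single bond. The carbonate chain takes no part in these changes. The one group that is changed is the halogen on C8: fluorine in the fluoro member, bromine in the bromo member. It stands directly on an atom that gains a bond, and next to C7, the atom of the other new bond. Each product is a beta-lactone with a four-membered ring. That ring runs from O3 through C4, C8 and C7 back to O3, with C7 keeping its oxygen as a carbonyl group outside the ring. C4 and C8 are stereocentres in both products.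

The geometries come from B3LYP-D3(BJ)/def2-SVP for both levels; a barrier means, for both members, the height above the separated molecules; every barrier below is an electronic energy in the gas phase; gaps of 1.0 kcal/mol or less are left uncalled. At B3LYP/def2-SVP the barrier is 12.3 kcal/mol for the fluoro member and 19.8 kcal/mol for the bromo member; the gap is 7.5 kcal/mol, and the lower barrier is the fluoro member's. At B3LYP-D3(BJ)/def2-SVP the calculation gives 7.6 kcal/mol for the fluoro member and 13.2 kcal/mol for the bromo member: the fluoro member has the lower one, by 5.6 kcal/mol. The fluoro member's barrier moves by -4.7 kcal/mol from B3LYP/def2-SVP to B3LYP-D3(BJ)/def2-SVP, the bromo member's by -6.6 kcal/mol; the gap, the bromo member's barrier less the fluoro member's, goes from +7.5 kcal/mol to +5.6 kcal/mol: a move of 1.9 kcal/mol. Over 461 counted pairs, made of 357 reactions of this class, 5.6 kcal/mol is the median size of a barrier's move and 0.7 kcal/mol that of a gap's; eight of ten gaps move by 1.4 kcal/mol or less; 356 of the pairs have a gap that is called at B3LYP/def2-SVP: at B3LYP-D3(BJ)/def2-SVP the order is kept in 318 of these, turned round in 1 and too close to call in 37; this pair is among those counted. For a further pair of this class, the gap at B3LYP-D3(BJ)/def2-SVP is usually found within 1.4 kcal/mol of the gap at B3LYP/def2-SVP; a single barrier is another matter: its median move, 5.6 kcal/mol, is at least twice the gap's, 0.7 kcal/mol; what is counted is how the change of level carries through a pair, not the error of either level. With 1.9 kcal/mol, the move of this pair's gap lies beyond the 1.4 kcal/mol that eight of ten keep; and the order stands: the lower barrier is the fluoro member's at B3LYP/def2-SVP and at B3LYP-D3(BJ)/def2-SVP.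

How often such an estimate holds was counted on some computed cases of the class; for further cases it may hold less often.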